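The forecaster started from the drawing of the step: `C[N:7]1CC[CH:2]([C:9]#N)[CH2:6]1>>C[N:7](CC[CH:2]=[CH2:6])[C:9]#N`. It thought of a ring coming apart in a single concerted fragmentation.

The left side is a saturated five-membered ring in which C6 stands between N7 and C2, with a methyl group on N7 and the cyano group on C2 through its carbon C9. On the right the ring is open: N7 carries the methyl group, the cyano group and a chain that ends in a terminal double bond between C2 and C6. Drawn that way, N7-C9 forms, C2-C9 breaks, N7-C6 breaks, and C2-C6 rises to a double bond. The reacting atoms N7, C6, C2 and C9 form a ring of four atoms at the transition state.

The forecaster reasoned that a four-centre shift on a saturated closed-shell ring should have no low-lying orbital route. It reasoned that the lone pair on N7 should bind C9 while N7-C6 stretches. The forecaster thought the cyano group should be a reasonably good migrating group. The forecaster judged the barrier from these points. It expected N7-C6 to be stretched beyond a normal single bond at the transition state. The forecaster expected N7-C9 to be still long there. The forecaster reasoned that the product should lie close in energy to the reactant, and that the transition state should be central.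

The optimised saddle point has a single imaginary frequency of 536i cm-1. Start with the ring bond that has to go, which runs from N7-C6 at 1.45 Å at the reactant end of the path to N7-C6 at 2.06 Å at the transition state. The forecast of 2.25 Å for N7-C6 came out 0.19 Å too long. For the new bond, the saddle point has N7-C9 at 1.51 Å. The forecast of 2.05 Å for N7-C9 came out 0.54 Å too long. The bond that C9 leaves goes from C2-C9 at 1.46 Å at the reactant end of the path to C2-C9 at 1.68 Å at the transition state. In the motion across the saddle point, of the stretching of the three forming and breaking bonds in the imaginary mode, N7-C6 makes up 62%.

How far has each bond come? By bond order is meant the Wiberg bond order in the IAO basis, by charge the IAO charge, at B3LYP-D3(BJ)/def2-SVP. The saddle point carries N7-C9 with a bond order of 0.82 at the transition state, C2-C9 with a bond order of 0.69 and N7-C6 with a bond order of 0.51. The bond between the two alkene carbons appears as C2-C6 with a bond order of 1.17. N7-C9 stands at 68% of its change in bond order, while C2-C9 stands at 34% of its change in bond order. N7-C6 stands at 50% of its change in bond order. The three forming and breaking bonds have made 51% of their change in bond order on average. The blind forecast that the transition state would be central holds: the saddle point is central. Along the path the bonds change in one stage.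

Now the cost of getting there. The level is ωB97M-V/def2-TZVP//B3LYP-D3(BJ)/def2-SVP in the gas phase and the energies are given in electronic energy, unless something else is named; a barrier is counted from the minimum at the reactant end of the path. For the whole step the calculation gives a 20.7 kcal/mol reaction energy in electronic energy between the minima at the two ends of the path at ωB97M-V/def2-TZVP//B3LYP-D3(BJ)/def2-SVP in the gas phase. At this level the step is more uphill than the forecaster's guess of a product close in energy to the reactant. Keeping the structures of the saddle point and of the minima on both sides as B3LYP-D3(BJ)/def2-SVP gave them, the barrier in electronic energy above the minimum at the reactant end of the path in the gas phase is 85.8 kcal/mol at B3LYP-D3(BJ)/def2-SVP, 92.1 kcal/mol at M06-2X/def2-TZVP and 91.5 kcal/mol at ωB97M-V/def2-TZVP. The blind forecast of 55.0 kcal/mol for the barrier in electronic energy above the minimum at the reactant end of the path at ωB97M-V/def2-TZVP//B3LYP-D3(BJ)/def2-SVP in the gas phase came out 36.5 kcal/mol too low.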